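Notes to self on the acyl shift in `CC(=O)C(N)(N)C(=O)O`, labelled `C[C:7](=O)[C:3](N)(N)[C:4](O)=[O:1]`. Start with what hangs where. C3 is a quaternary carbon: it carries two amino groups, the acetyl carbon C7 and the acid carbon C4. C7 has its own methyl group and its own carbonyl oxygen. C4 bears a hydroxyl group and the carbonyl oxygen O1. In the product `C[C:7](=O)[O:1][C:4](O)=[C:3](N)N` the acetyl group sits on O1. Reading the two drawings against each other: C7-O1 forms, C3-C7 breaks, C3-C4 rises to a double bond, and C4-O1 drops to a single bond. The reacting atoms C3, C4, O1 and C7 close a ring of four atoms at the transition state.

What would one say from the drawings alone? The forecaster reasoned that C7 is the electrophilic partner and that a lone pair on O1 is the nucleophile. It expected O1 to reach for C7 at the start, so that the acetyl carbon would become partly tetrahedral. The forecaster thought that the two amino groups would not help negative character growing on C3, so the cleavage of C3-C7 should come second. It also argued that the hydroxyl group on C4 would support positive character at C4 during the attack. Through one saddle point, the path should then run in two stages, addition followed by cleavage. The transition state was expected to be central, since the forecaster pictured an attack that had gone some way with a carbon-carbon bond only partly stretched. For the height, the forecaster reasoned that the small ring, a weakly nucleophilic carbonyl oxygen and an unactivated ketone carbon should each add to the cost.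

Now the calculation, followed from the reactant end. Conventions, said one time for the whole note: the level is B3LYP-D3(BJ)/def2-SVP in the gas phase and the energies are given in electronic energy, unless something else is named; a barrier is counted from the minimum at the reactant end of the path. Likewise, by bond order is meant the Wiberg bond order in the IAO basis, by charge the IAO charge.

The thing to watch at the start of the stretch is the distance from O1 across to C7, next to the bond that still ties C7 to C3. In the computed path, 2% into the stretch of the path in which the bonds change, the electronic energy at B3LYP-D3(BJ)/def2-SVP in the gas phase stands at 22.1 kcal/mol above the minimum at the reactant end of the path; C7-O1 is 2.52 Å long (bond order 0.02), C3-C7 is 1.70 Å long (0.80).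

Next, look at the same two contacts at the top of the profile. There, 56% into that stretch the energy stands at 62.4 kcal/mol; C7-O1 is 1.85 Å long (bond order 0.38), C3-C7 is 2.31 Å long (0.25). That point is the saddle point itself: the transition state comes at 56% of the stretch of the path in which the bonds change. On its position, the blind forecast that the transition state would be central holds: judged by how far the bond changes have come, the transition state is central.

How do the two bonds stand relative to each other at the top? The bond orders say that at the transition state, C7-O1 is less advanced than C3-C7. Where each bond passes its midpoint is also worth writing down: C3-C7 reaches half of its change at 41% of the stretch of the path in which the bonds change, and C7-O1 reaches half of its change at 62% of that stretch. Concerning the sequence, the blind forecast that C7-O1 would change before C3-C7 along the path has the numbers leaning against it: they put C3-C7 ahead, though not by enough on every measure for a firm call. The forecast that the path would run in two stages does not hold: along the path the bonds change in one stage.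

Last, the height. The path's own profile has a barrier in electronic energy above the minimum at the reactant end of the path at B3LYP-D3(BJ)/def2-SVP in the gas phase that comes to 62.4 kcal/mol. A single-point energy on the same geometries yields a barrier in electronic energy above the minimum at the reactant end of the path at ωB97M-V/def2-TZVP//B3LYP-D3(BJ)/def2-SVP in the gas phase that comes to 65.6 kcal/mol. As to the number, the blind forecast of 36.0 kcal/mol for the barrier in electronic energy above the minimum at the reactant end of the path at B3LYP-D3(BJ)/def2-SVP in the gas phase lies 26.4 kcal/mol under the calculated value.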